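`CC(=O)c1ccc([N+:9](=[CH2:1])[C-:6](C#N)[C:3](C)=[O:7])cc1`

Which bonds have to be made and broken among C1, O7, C3, C6 and N9 in this reaction: `CC(=O)c1ccc([N+:9](=[CH2:1])[C-:6](C#N)[C:3](C)=[O:7])cc1>>CC(=O)c1ccc([N:9]2[CH2:1][O:7][C:3](C)=[C:6]2C#N)cc1`? The step drawn here, read from left to right, is a ring closure of an acyl azomethine ylide to a 4-oxazoline.

Read the reactant atom by atom with me, and start at N9, which carries the formal positive charge. What is attached to it? You find a double bond to the methylene carbon C1, a phenyl ring with an acetyl group para to N9, and a single bond to C6. And what does C6 carry? It has the formal negative charge, a cyano group and a single bond to C3. C3 is the carbonyl carbon of a further acetyl group: it bears a methyl group and a double bond to O7. Now count along the chain C1, N9, C6, C3, O7. That makes five atoms, and you can see that its two ends are the methylene carbon and the carbonyl oxygen.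

One new bond is drawn: C1-O7 forms, joining those two ends. Does anything break outright? No, nothing leaves the molecule. What you redraw are the bonds along the chain: N9-C1 drops to a single bond, C3-O7 drops to a single bond, and C6-C3 rises to a double bond. What is new in `CC(=O)c1ccc([N:9]2[CH2:1][O:7][C:3](C)=[C:6]2C#N)cc1`? You now have a five-membered ring of N9, C1, O7, C3 and C6, the formal charges are gone, and C1 stands as a saturated carbon between N9 and O7.

Geometries from B3LYP-D3(BJ)/def2-SVP; on them electronic energies in the gas phase, barriers from the reactant at its lowest located minimum. At B3LYP-D3(BJ)/def2-SVP this step's barrier is 5.5 kcal/mol, at ωB97M-V/def2-TZVP 4.6 kcal/mol: a move by -0.9 kcal/mol. Computed alike, 55 steps of its class show a median move of -2.0 kcal/mol; the middle eight tenths reach from -2.6 kcal/mol to -0.7 kcal/mol: this step lies inside that span. For a next step computed alike, put the ωB97M-V/def2-TZVP barrier at the B3LYP-D3(BJ)/def2-SVP barrier plus the class's median, allowance 1.3 kcal/mol: in eight of ten cases or more a counted step stayed within the allowance. Taken as it is, this step's barrier at B3LYP-D3(BJ)/def2-SVP misses the one at ωB97M-V/def2-TZVP by 0.9 kcal/mol; with the median added the sum reads 3.5 kcal/mol and misses by 1.1 kcal/mol: within the allowance; on this step the median added makes the miss larger, not smaller. This step does not belong to the 55 steps counted.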